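Question: which bonds have to be made and broken in `c1coc(-c2cc[c:6]([N:2]=[N+:4]=[N-:7])[n:5]c2)n1>>c1coc(-c2cc[c:6]3[n:2][n:4][n:7][n:5]3c2)n1`, and where does this step stand in its class?

The step drawn here, read from left to right, is an azide-tetrazole ring closure.

N5-N7 has to be made, and no bond is drawn as broken. The left side is one molecule, an azidopyridine: a six-membered pyridine ring with the ring nitrogen N5 bonded to C6, and an azide group on C6 as an open chain of three nitrogens. N2 is the nitrogen bonded to C6, N4 is the central nitrogen with a formal positive charge, and N7 is the terminal nitrogen with a formal negative charge. N5 has no bond to any atom of that chain on this side. At the ring carbon opposite C6, an oxazole ring is attached through its carbon between oxygen and nitrogen. The right side is again one molecule, a fused bicycle drawn with no formal charges. The new bond N5-N7 closes a five-membered tetrazole ring of C6, N2, N4, N7 and N5, which shares with the six-membered ring the edge between C6 and N5. N5 now has three ring bonds, and N7 is bonded to both N4 and N5. C6-N2, single on the left, gains double-bond character.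

The two levels differ in how the energy is computed, not in the structures: the geometries are those of B3LYP-D3(BJ)/def2-SVP; the energies are electronic, in the gas phase; by reaction energy is meant the difference between the reactant and the product, each at its lowest located minimum. At B3LYP-D3(BJ)/def2-SVP this step's reaction energy is 2.1 kcal/mol; at ωB97M-V/def2-TZVP it is -3.7 kcal/mol: the reaction energy shifts by -5.8 kcal/mol; the reaction energy's sign turns between the two levels. In this class, with 401 steps counted, the same change of level shifts the reaction energy by -5.7 kcal/mol in the median, by -6.2 kcal/mol to -5.1 kcal/mol in eight of ten; among those counted, this step lies inside that span. On a further step of the class, take 5.7 kcal/mol off the value at B3LYP-D3(BJ)/def2-SVP, and the result estimates that step's reaction energy at ωB97M-V/def2-TZVP, give or take 0.6 kcal/mol, that span's farthest reach from its median; such a margin covers the move from one level to the other and says nothing of the error left at the second. For this step the rule yields 2.1 kcal/mol less 5.7 kcal/mol, that is -3.6 kcal/mol, where ωB97M-V/def2-TZVP gives -3.7 kcal/mol, a gap of 0.1 kcal/mol, inside the margin.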